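At first sight of the structures, the forecaster thought this step should be a demanding one. The reaction as drawn is `C[C:6](C)([CH3:5])[CH2:8]/[N:2]=[CH:1]\N>>C[C:6](C)=[CH2:5].N[CH2:1][N:2]=[CH2:8]`. Read it like any arrow-pushing problem on a whiteboard. C6 is a quaternary carbon with two plain methyl groups, a third methyl carbon C5 that carries H5, and the methylene carbon C8. C8 is bonded to N2, N2 is double-bonded to C1, and C1 carries an amino group. On the right stand two molecules, an alkene and a new imine. C1-H5 forms, while C5-H5 breaks and C6-C8 breaks. C6-C5 rises to a double bond, C8-N2 rises to a double bond, and C1-N2 drops to a single bond. The atoms C5, C6, C8, N2, C1 and H5 make a ring of six atoms at the transition state.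

The forecaster judged this to be a retro-ene fragmentation, with H5 handed across that ring in one motion. The forecaster reasoned that this methyl hydrogen was not acidic and that a strong carbon-carbon bond would have to stretch a long way before the new double bonds paid back. The amino group on C1 should push electron density toward N2, and the forecaster mistakenly took that to make C1 a somewhat better hydrogen acceptor, when such donation in fact stabilises the amidine and makes C1 less electrophilic. On the forecaster's reasoning, N2 should then be better able to help expel C8 from C6. The forecaster concluded that these effects should bring the barrier down from that of a bare hydrocarbon case but that it should remain a thermally forcing one. At the transition state the forecaster expected the hydrogen to sit roughly midway, with C5-H5 clearly stretched and C6-C8 well elongated. The forecaster reasoned that bond breaking and bond making would balance, so the transition state should sit centrally along the path.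

Now to the calculation. What follows is electronic energy at ωB97M-V/def2-TZVP on geometries from B3LYP-D3(BJ)/def2-SVP in the gas phase wherever nothing else is named, with each barrier counted from the minimum at the reactant end of the path. For the climb itself, the barrier in electronic energy above the minimum at the reactant end of the path in the gas phase, always with the saddle point and the minima on both sides as optimised at B3LYP-D3(BJ)/def2-SVP, comes to 64.7 kcal/mol at B3LYP-D3(BJ)/def2-SVP, 69.0 kcal/mol at M06-2X/def2-TZVP and 70.6 kcal/mol at ωB97M-V/def2-TZVP. The blind forecast of 50.0 kcal/mol for the barrier in electronic energy above the minimum at the reactant end of the path at ωB97M-V/def2-TZVP//B3LYP-D3(BJ)/def2-SVP in the gas phase was 20.6 kcal/mol too low. The whole step comes with a reaction energy in electronic energy between the minima at the two ends of the path at ωB97M-V/def2-TZVP//B3LYP-D3(BJ)/def2-SVP in the gas phase that comes to 31.4 kcal/mol.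

Next, the geometry of the saddle point, which has a single imaginary frequency of 1267i cm-1. The bond the hydrogen leaves is the natural place to begin, with C5-H5 measuring 1.10 Å at the reactant end of the path and C5-H5 measuring 1.42 Å at the transition state. For this stretched bond, the forecast of 1.38 Å for C5-H5 was 0.04 Å too short, which counts as a hit. On the receiving carbon, the calculation has C1-H5 measuring 1.33 Å, and the finished bond has C1-H5 measuring 1.10 Å at the product end of the path. Across the moving hydrogen, C5-H5 at the transition state, 1.42 Å, is longer than C1-H5, 1.33 Å. The carbon-carbon bond that has to give way comes next, with C6-C8 measuring 1.55 Å at the reactant end of the path and C6-C8 measuring 2.25 Å at the transition state. The forecast of 2.05 Å for C6-C8 was 0.20 Å too short.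

Now look at how the imaginary mode divides the work among these bonds. Of the stretching of the three forming and breaking bonds in the imaginary mode, C5-H5 makes up 55%. Of the stretching of the three forming and breaking bonds in the imaginary mode, C1-H5 makes up 44%. Of the stretching of the three forming and breaking bonds in the imaginary mode, C6-C8 makes up 1%.

That leaves the question of how far each bond has come. For this, bond orders are Wiberg bond orders in the IAO basis and charges are IAO charges, at B3LYP-D3(BJ)/def2-SVP. Around the hydrogen the saddle point shows a bond order of 0.49 for C1-H5 at the transition state and a bond order of 0.42 for C5-H5. The breaking carbon-carbon bond shows a bond order of 0.35 for C6-C8. The three ring bonds that change order show a bond order of 1.43 for C6-C5, a bond order of 1.58 for C8-N2 and a bond order of 1.27 for C1-N2. Set against both ends of the path, these values give a progress figure for each bond. C1-H5 has made 53% of its change in bond order. C5-H5 has made 57% of its change in bond order. C5-H5 and C1-H5 are about equally far along at the transition state. C6-C8 has made 63% of its change in bond order at the transition state. The three forming and breaking bonds have made 58% of their change in bond order on average. The path has a single stage. Concerning the place of the saddle point on that path, the blind forecast that the transition state would be central holds: the transition state is central.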